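Let us read the board before we touch any energy: `CC(=O)O/[CH:3]=[CH:6]/[CH:4]=[CH2:2].COC(=O)C[CH:1]=[O:9]>>COC(=O)C[C@H:1]1[C@H:3](OC(C)=O)[CH:6]=[CH:4][CH2:2][O:9]1`. On the diene, an acetoxy group sits on C3, and C2 at the other end is a bare methylene end. On the aldehyde, C1 carries a methylene that leads to a methyl ester, and O9 is the carbonyl oxygen.

As drawn, from left to right, this step is a hetero-Diels-Alder reaction of a diene with a heterodienophile.

Two bonds form: C3-C1 and C2-O9. Six atoms make up the ring of the product: C1, C3, C6, C4, C2 and O9. In the drawing, C1-O9 drops to a single bond, C3-C6 drops to a single bond, C4-C2 drops to a single bond and C6-C4 rises to a double bond.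

How hard should this be? The forecaster reasoned that the ester would activate the carbonyl only moderately. It expected the acetoxy oxygen to raise the electron density of the diene. The forecaster judged that this step would not be easy. On the energy released, the forecaster reasoned that two pi bonds would be traded for a carbon-carbon and a carbon-oxygen single bond. The forecaster expected a clearly downhill step, but it thought an all-carbon partner would release more.

We now need an energy, and we fix the terms of the count: unless something else is named, barriers are counted from the separated molecules and given in electronic energy, in the gas phase, at ωB97M-V/def2-TZVP//B3LYP-D3(BJ)/def2-SVP. This step's numbers are for its exo transition state. At the saddle point the calculation finds a barrier that comes to 24.7 kcal/mol in electronic energy above the separated molecules at ωB97M-V/def2-TZVP//B3LYP-D3(BJ)/def2-SVP in the gas phase. The blind forecast of 24.0 kcal/mol for the barrier in electronic energy above the separated molecules at ωB97M-V/def2-TZVP//B3LYP-D3(BJ)/def2-SVP in the gas phase proved 0.7 kcal/mol too low, which counts as a hit.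

From where does that count start? Move the zero to the reactant end of the path, and we read a barrier that comes to 31.5 kcal/mol in electronic energy above the complex of the two partners at ωB97M-V/def2-TZVP//B3LYP-D3(BJ)/def2-SVP in the gas phase. How far apart do the two zeros lie? Counted from the complex of the two partners the barrier in electronic energy at B3LYP-D3(BJ)/def2-SVP in the gas phase is 9.7 kcal/mol higher than counted from the separated molecules. The depth of the complex is no sharp number here: in a double-zeta basis close partners borrow each other's basis functions, and that lowers both the complex and the transition state by a few kcal/mol against the separated molecules.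

Now we keep the geometries and change only the method behind the energy. On the geometries optimised at B3LYP-D3(BJ)/def2-SVP, the saddle point's and those of the minima on both sides, the barrier in electronic energy above the separated molecules in the gas phase comes to 17.5 kcal/mol at B3LYP-D3(BJ)/def2-SVP, 17.0 kcal/mol at B3LYP-D3(BJ)/6-31G(d), 22.7 kcal/mol at M06-2X/6-311+G(d,p), 25.6 kcal/mol at ωB97X-D/6-311+G(d,p) and 24.7 kcal/mol at ωB97M-V/def2-TZVP. Three shifts against the geometry's own level go on the board. In electronic energy in the gas phase, the change from B3LYP-D3(BJ)/def2-SVP to B3LYP-D3(BJ)/6-31G(d)//B3LYP-D3(BJ)/def2-SVP moves the barrier, counted from the separated molecules, by 0.5 kcal/mol: the two values count as about the same. Next, in electronic energy in the gas phase, the change from B3LYP-D3(BJ)/def2-SVP to M06-2X/6-311+G(d,p)//B3LYP-D3(BJ)/def2-SVP raises the barrier, counted from the separated molecules, by 5.2 kcal/mol. And in electronic energy in the gas phase, the change from B3LYP-D3(BJ)/def2-SVP to ωB97X-D/6-311+G(d,p)//B3LYP-D3(BJ)/def2-SVP raises the barrier, counted from the separated molecules, by 8.1 kcal/mol.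

Last come the continuum media. Acetonitrile appears in two models: the barrier, counted from the separated molecules, rises by 2.7 kcal/mol on the way from the gas phase into a conductor-like polarizable continuum model of acetonitrile, at B3LYP-D3(BJ)/def2-SVP, in electronic energy, and the barrier, counted from the separated molecules, rises by 2.3 kcal/mol on the way from the gas phase into the SMD (solvation model based on density) continuum model of acetonitrile, at B3LYP-D3(BJ)/def2-SVP, in electronic energy. Toluene also appears in two: the barrier, counted from the separated molecules, rises by 1.5 kcal/mol on the way from the gas phase into a conductor-like polarizable continuum model of toluene, at B3LYP-D3(BJ)/def2-SVP, in electronic energy, and the barrier, counted from the separated molecules, rises by 1.8 kcal/mol on the way from the gas phase into the SMD (solvation model based on density) continuum model of toluene, at B3LYP-D3(BJ)/def2-SVP, in electronic energy.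

Where does the step lead? The geometry's level shows a reaction energy of -16.4 kcal/mol in electronic energy between the minima at the two ends of the path at B3LYP-D3(BJ)/def2-SVP in the gas phase. The path ends with a reaction energy of -20.8 kcal/mol in electronic energy between the minima at the two ends of the path at ωB97M-V/def2-TZVP//B3LYP-D3(BJ)/def2-SVP in the gas phase. The two sides show a reaction energy of -30.2 kcal/mol in electronic energy between the separate, relaxed molecules of the two sides at ωB97M-V/def2-TZVP//B3LYP-D3(BJ)/def2-SVP in the gas phase. The blind forecast of -20.0 kcal/mol for the reaction energy in electronic energy between the separate, relaxed molecules of the two sides at ωB97M-V/def2-TZVP//B3LYP-D3(BJ)/def2-SVP in the gas phase proved 10.2 kcal/mol too high.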